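A: Two bonds are at stake in `C[C:9]1=[C:6](O)[NH:2][N:3]([CH3:7])C1>>C[C:9]1([CH3:7])C[N-:3][NH+:2]=[C:6]1O`: C7-C9 forms and C7-N3 breaks.

B: Read the left side for me, atom by atom.

A: The reactant is a five-membered ring with two adjacent nitrogens. N3 carries the methyl carbon C7, and N2 carries a hydrogen. C6 bears the hydroxyl group. C9 bears a methyl group of its own and is joined to C6 by the ring's double bond. The remaining ring atom is a methylene carbon, bonded to both C9 and N3.

B: Now the right side.

A: C9 now bears two methyl groups, and C7 is one of them. N3 keeps only its two ring bonds and has a formal negative charge. N2 keeps its hydrogen and has a formal positive charge. The ring still has five atoms.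

B: So C7 travels from N3 to C9, and the methylene carbon stands between those two atoms in the ring. The drawing asks for two other changes.

A: It does. C6-C9 drops to a single bond. N2-C6 rises to a double bond. The hydroxyl group stays on C6.

B: That is all the drawing can give. Fix the terms for the numbers.

A: Unless something else is named, an energy here is an electronic energy at B3LYP-D3(BJ)/def2-SVP in the gas phase, and a barrier is counted from the minimum at the reactant end of the path. Also, by bond order is meant the Wiberg bond order in the IAO basis. Look at C7 with its partners N3 and C9. At 1% of the stretch of the path in which the bonds change the electronic energy at B3LYP-D3(BJ)/def2-SVP in the gas phase is 22.5 kcal/mol above the minimum at the reactant end of the path, with C7-C9 at 2.67 Å (bond order 0.02), C7-N3 at 1.67 Å (0.93).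

B: Where does the transition state lie?

A: The transition state comes at 55% of the stretch of the path in which the bonds change.

B: How far have C7-C9 and C7-N3 moved in bond order there?

A: The two forming and breaking bonds have made 50% of their change in bond order at the transition state, on average: by that measure (under 40% early, over 60% late) it is central; where it lies on the way, in per cent of the stretch, is another measure.

B: How high is that transition state?

A: The calculation finds a barrier in electronic energy above the minimum at the reactant end of the path at B3LYP-D3(BJ)/def2-SVP in the gas phase that comes to 60.9 kcal/mol. Beside it stands a barrier in electronic energy above the minimum at the reactant end of the path at ωB97M-V/def2-TZVP//B3LYP-D3(BJ)/def2-SVP in the gas phase that comes to 67.6 kcal/mol. Along the path the bonds change in one stage.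

B: What are the distances at C7 toward the close of the stretch?

A: At 98% of the stretch of the path in which the bonds change the electronic energy at B3LYP-D3(BJ)/def2-SVP in the gas phase is 32.9 kcal/mol above the minimum at the reactant end of the path, with C7-C9 at 1.77 Å (bond order 0.89), C7-N3 at 2.67 Å (0.05). At 98% of that stretch the path is not yet at its end: the energy there lies 23.4 kcal/mol above the minimum at the product end of the path. The step has a reaction energy of 9.5 kcal/mol in electronic energy between the minima at the two ends of the path at B3LYP-D3(BJ)/def2-SVP in the gas phase.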